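Read from left to right, `C1CC(/[CH:7]=[S+:4]/[O-:3])C1.C[C:1]#[C:9]Br>>C[C:1]1=[C:9](Br)[C@H:7](C2CCC2)[S:4][O:3]1` asks for new bonds at C7-C9 and O3-C1. C7-C9 forms, a new bond between the carbon that bears the cyclobutane ring and the alkyne carbon that bears bromine. O3-C1 forms too, a new bond between the oxygen and the alkyne carbon that bears the methyl group. In the same step, C7-S4 drops to a single bond, and C9-C1 goes from a triple bond to a double bond.

As drawn, from left to right, this step is a 1,3-dipolar cycloaddition of a sulfine (a thiocarbonyl oxide) to an alkyne.

The five atoms C1, C9, C7, S4 and O3 make up the ring of the product, which carries the methyl group on C1, bromine on C9 and the cyclobutane ring on C7. At the saddle point the reacting atoms form a ring of five atoms. The saddle point and the minima on both sides were optimised at B3LYP-D3(BJ)/def2-SVP, and every other level here is a single point on those geometries.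

What barrier does each level give for this one saddle point? Energies are given in electronic energy at B3LYP-D3(BJ)/def2-SVP in the gas phase, unless something else is named, and a barrier is counted from the separated molecules. The calculation starts from a 9.9 kcal/mol barrier in electronic energy above the separated molecules at B3LYP-D3(BJ)/def2-SVP in the gas phase. The first single point comes to a 19.2 kcal/mol barrier in electronic energy above the separated molecules at B3LYP/6-31G(d)//B3LYP-D3(BJ)/def2-SVP in the gas phase. The second yields a 10.1 kcal/mol barrier in electronic energy above the separated molecules at B3LYP-D3(BJ)/6-31G(d)//B3LYP-D3(BJ)/def2-SVP in the gas phase. The third stands at a 14.5 kcal/mol barrier in electronic energy above the separated molecules at M06-2X/6-31G(d)//B3LYP-D3(BJ)/def2-SVP in the gas phase. The series closes with a 17.5 kcal/mol barrier in electronic energy above the separated molecules at PBE0-D3(BJ)/def2-TZVP//B3LYP-D3(BJ)/def2-SVP in the gas phase.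

What does the whole step come to, from the two reactants to the product? The level of the geometry has a reaction energy of -71.2 kcal/mol in electronic energy between the separate, relaxed molecules of the two sides at B3LYP-D3(BJ)/def2-SVP in the gas phase. The first two single points give a reaction energy of -59.9 kcal/mol in electronic energy between the separate, relaxed molecules of the two sides at B3LYP/6-31G(d)//B3LYP-D3(BJ)/def2-SVP in the gas phase and a reaction energy of -69.9 kcal/mol in electronic energy between the separate, relaxed molecules of the two sides at B3LYP-D3(BJ)/6-31G(d)//B3LYP-D3(BJ)/def2-SVP in the gas phase. The other two give a reaction energy of -74.8 kcal/mol in electronic energy between the separate, relaxed molecules of the two sides at M06-2X/6-31G(d)//B3LYP-D3(BJ)/def2-SVP in the gas phase and a reaction energy of -60.2 kcal/mol in electronic energy between the separate, relaxed molecules of the two sides at PBE0-D3(BJ)/def2-TZVP//B3LYP-D3(BJ)/def2-SVP in the gas phase.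

How far does each single point stand from the barrier at the level of the geometry? Taking them in the same order, set against B3LYP-D3(BJ)/def2-SVP, B3LYP/6-31G(d)//B3LYP-D3(BJ)/def2-SVP raises the barrier, counted from the separated molecules, by 9.3 kcal/mol, both in electronic energy in the gas phase. For the second, set against B3LYP-D3(BJ)/def2-SVP, B3LYP-D3(BJ)/6-31G(d)//B3LYP-D3(BJ)/def2-SVP moves the barrier, counted from the separated molecules, by 0.1 kcal/mol, which counts as about the same, both in electronic energy in the gas phase. For the third, set against B3LYP-D3(BJ)/def2-SVP, M06-2X/6-31G(d)//B3LYP-D3(BJ)/def2-SVP raises the barrier, counted from the separated molecules, by 4.6 kcal/mol, both in electronic energy in the gas phase. And for the last, set against B3LYP-D3(BJ)/def2-SVP, PBE0-D3(BJ)/def2-TZVP//B3LYP-D3(BJ)/def2-SVP raises the barrier, counted from the separated molecules, by 7.5 kcal/mol, both in electronic energy in the gas phase.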